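The bonds to look at are plain in `[CH2:8]=[O+:2][O-:7].Fc1cccc([CH:1]=[CH2:5])c1>>Fc1cccc([C@H:1]2[O:7][O:2][CH2:8][CH2:5]2)c1`: C8-C5 forms and O7-C1 forms. In the same step C8-O2 drops to a single bond and C5-C1 drops to a single bond. On one side stands `[CH2:8]=[O+:2][O-:7]`, a chain of C8, O2 and O7 with the positive charge drawn on O2 and the negative charge on O7. On the other stands `Fc1cccc([CH:1]=[CH2:5])c1`, with the aryl ring on C1 and a methylene end at C5. The aryl ring and its fluorine come through as drawn.

That pairing is one of two ways to put these molecules together. O7 has a choice of alkene carbons, and C8 takes the one that O7 leaves. Swap the alkene ends and we get `[CH2:8]=[O+:2][O-:7].Fc1cccc([CH:1]=[CH2:5])c1>>Fc1cccc([C@@H:1]2[CH2:8][O:2][O:7][CH2:5]2)c1`: C8-C1 forms and O7-C5 forms. Here too C8-O2 drops to a single bond and C1-C5 drops to a single bond. Anyone choosing a product cares about this fork, as the two rings are different compounds. Both are five-membered rings with two oxygens joined to each other. In `Fc1cccc([C@@H]2CCOO2)c1` the carbon carrying the aryl group is bonded to oxygen, and in `Fc1cccc(C2COOC2)c1` it is bonded to two ring carbons.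

Each way of joining has two transition states, one exo and one endo. The four paths are the exo substituted carbon at oxygen path, the endo substituted carbon at oxygen path, the exo substituted carbon at carbon path and the endo substituted carbon at carbon path. Three questions are open. How far have the new bonds come at each transition state? How high is each barrier? And what sets the four transition states apart?

On the progress of the bonds, by bond order is meant the Wiberg bond order in the IAO basis, at B3LYP-D3(BJ)/def2-SVP. Begin with the pair C8-C5 and O7-C1, and read the two lengths on each path as a pair, one for each new bond. The optimised structure has lengths of 2.50 Å for C8-C5 and 2.57 Å for O7-C1 at the transition state of the exo substituted carbon at oxygen path, and the two forming bonds have made 14% of their change in bond order on average. Its endo counterpart shows lengths of 2.51 Å for C8-C5 and 2.54 Å for O7-C1 at the transition state of the endo substituted carbon at oxygen path, and the two forming bonds have made 15% of their change in bond order on average.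

Now the other pair, C8-C1 and O7-C5. The exo structure here has lengths of 2.51 Å for C8-C1 and 2.30 Å for O7-C5 at the transition state of the exo substituted carbon at carbon path, and the two forming bonds have made 18% of their change in bond order on average. The endo structure shows lengths of 2.48 Å for C8-C1 and 2.36 Å for O7-C5 at the transition state of the endo substituted carbon at carbon path, and the two forming bonds have made 19% of their change in bond order on average.

Next come the energies, where the level is ωB97M-V/def2-TZVP//B3LYP-D3(BJ)/def2-SVP in the gas phase and the energies are given in electronic energy, unless something else is named; a barrier is counted from the separated molecules. Taking the paths with the oxygen pair in front, the calculation has a barrier of -4.8 kcal/mol in electronic energy above the separated molecules at ωB97M-V/def2-TZVP//B3LYP-D3(BJ)/def2-SVP in the gas phase on the exo substituted carbon at oxygen path. Its endo counterpart comes to a barrier of -3.7 kcal/mol in electronic energy above the separated molecules at ωB97M-V/def2-TZVP//B3LYP-D3(BJ)/def2-SVP in the gas phase on the endo substituted carbon at oxygen path. Turning to the carbon pair, the exo transition state shows a barrier of -3.9 kcal/mol in electronic energy above the separated molecules at ωB97M-V/def2-TZVP//B3LYP-D3(BJ)/def2-SVP in the gas phase on the exo substituted carbon at carbon path. The endo one has a barrier of -4.1 kcal/mol in electronic energy above the separated molecules at ωB97M-V/def2-TZVP//B3LYP-D3(BJ)/def2-SVP in the gas phase on the endo substituted carbon at carbon path.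

Now set the paths side by side, one pairing at a time. Across the two connectivities, the barrier in electronic energy above the separated molecules at ωB97M-V/def2-TZVP//B3LYP-D3(BJ)/def2-SVP in the gas phase of the endo substituted carbon at carbon path and that of the exo substituted carbon at oxygen path lie 0.7 kcal/mol apart, which counts as about the same. For that pair, the exo substituted carbon at oxygen path and the endo substituted carbon at carbon path lie too close to name a winner. Within the oxygen pair, the barrier in electronic energy above the separated molecules at ωB97M-V/def2-TZVP//B3LYP-D3(BJ)/def2-SVP in the gas phase on the endo substituted carbon at oxygen path, -3.7 kcal/mol, is higher than that on the exo substituted carbon at oxygen path, -4.8 kcal/mol. Within the carbon pair, the barrier in electronic energy above the separated molecules at ωB97M-V/def2-TZVP//B3LYP-D3(BJ)/def2-SVP in the gas phase on the endo substituted carbon at carbon path, -4.1 kcal/mol, and that on the exo substituted carbon at carbon path, -3.9 kcal/mol, are about the same. The four barriers span a range of 1.1 kcal/mol between the lowest and the highest value of the barrier in electronic energy above the separated molecules at ωB97M-V/def2-TZVP//B3LYP-D3(BJ)/def2-SVP in the gas phase in the series.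

What about the transition states themselves, and where do they stand on the way from the two molecules to the ring? The transition state is early in all four paths. How evenly do the two new bonds come in on each path? In rising order of the synchronicity at the transition state: the endo substituted carbon at oxygen path, 0.79, and the exo substituted carbon at oxygen path, 0.79, about the same; the exo substituted carbon at carbon path, 0.94, and the endo substituted carbon at carbon path, 0.97, about the same. Bond by bond on the two paths that join C8 to C1, at the transition state of the endo substituted carbon at carbon path, O7-C5 and C8-C1 are about equally far along, and O7-C5 and C8-C1 are about equally far along at the transition state of the exo substituted carbon at carbon path.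

And the two ring products, how do they compare? In rising order of the reaction energy in electronic energy between the separate, relaxed molecules of the two sides at ωB97M-V/def2-TZVP//B3LYP-D3(BJ)/def2-SVP in the gas phase: the endo substituted carbon at oxygen path, -70.3 kcal/mol, and the exo substituted carbon at oxygen path, -70.3 kcal/mol, about the same; the endo substituted carbon at carbon path, -68.9 kcal/mol, and the exo substituted carbon at carbon path, -68.9 kcal/mol, about the same.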